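Which bonds have to be made and broken in `C(CC[CH:7]=[CH2:4])C/[CH:5]=[CH:3]/[CH:9]=[CH2:8]>>C1CC[C@H:7]2[C@H:5](C1)[CH:3]=[CH:9][CH2:8][CH2:4]2`? Two bonds form, C8-C4 and C5-C7, and none breaks as drawn. The remaining changes are changes of bond order, along C8-C9, C9-C3, C3-C5 and C4-C7.

As drawn, from left to right, this step is an intramolecular Diels-Alder reaction.

What is the reactant? It is one open chain of ten carbon atoms, with no ring and no heteroatom. At one end, a double bond between C8 and C9 and a second between C3 and C5 are joined by the single bond C9-C3. At the other end stands a lone double bond between C7 and C4. Four methylene groups in an unbranched row link C5 to C7. As drawn, C9 and this tether stand on opposite sides of the double bond between C3 and C5.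

What sits at the reacting atoms? C8 and C4 are methylene ends, each carrying two hydrogens. C5 and C7 each carry one hydrogen and one end of the tether. The chain has no other substituent.

How do the drawn bonds change? C8-C9 drops to a single bond, and so do C3-C5 and C4-C7. C9-C3 rises to a double bond.

What is new in the product? Two six-membered rings now share the bond C5-C7. One holds the four methylene groups of the tether, and the other holds C3, C9, C8 and C4. C5 and C7 are now drawn as stereocentres, each bearing one hydrogen.

Both barriers are electronic energies in the gas phase, counted from the reactant at its lowest located minimum, on geometries from B3LYP-D3(BJ)/def2-SVP.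

At B3LYP-D3(BJ)/def2-SVP this step's barrier is 20.8 kcal/mol, at B3LYP-D3(BJ)/def2-TZVP 24.2 kcal/mol: a move by +3.4 kcal/mol. Among the 329 steps of its class computed alike the median move is +2.9 kcal/mol; between +1.6 kcal/mol and +4.2 kcal/mol lie eight of ten: this step lies inside that span. In eight of ten or more of these steps the class's median, added to the barrier at B3LYP-D3(BJ)/def2-SVP, gave the barrier at B3LYP-D3(BJ)/def2-TZVP to within 1.3 kcal/mol: on a next step of the class computed alike allow for that much. For this step too the sum came within the allowance: 23.7 kcal/mol, 0.5 kcal/mol from its barrier at B3LYP-D3(BJ)/def2-TZVP.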